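`Br[C:7]#[N+:6][O-:2].c1ccc([C:1](c2ccccc2)=[S:3])cc1>>Br[C:7]1=[N:6][O:2][C:1](c2ccccc2)(c2ccccc2)[S:3]1`

`[CH:7]#[N+:6][O-:2].c1ccc([C:1](c2ccccc2)=[S:3])cc1>>c1ccc([C:1]2(c3ccccc3)[O:2][N:6]=[CH:7][S:3]2)cc1`

As drawn, from left to right, either reaction is a 1,3-dipolar cycloaddition of a nitrile oxide to a thiocarbonyl group.

The single change between the two structures is the group on C7: a bromine atom in the bromo member, a hydrogen atom in the hydrogen member. That group sits directly on an atom that gains a bond. The rest of the drawing is the same, atom for atom.

One partner is the nitrile oxide, a chain of three atoms running C7, N6, O2, with a triple bond between C7 and N6, a formal plus charge on N6 and a formal minus charge on O2. The other partner, shared by both members, is thiobenzophenone: a thiocarbonyl carbon, C1, carrying two phenyl rings and double-bonded to the sulfur S3.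

Two bonds form in each member. C7-S3 joins the carbon end of the nitrile oxide to the sulfur, and O2-C1 joins its oxygen end to the thiocarbonyl carbon. No bond breaks outright. S3-C1 drops to a single bond, and C7-N6 is drawn as a double bond in the product.

Each product is a neutral ring of five atoms, in the sequence C1, S3, C7, N6, O2. Both phenyl rings stay on C1. The bromo member's product keeps its bromine on C7, and the hydrogen member's product keeps its hydrogen there.

Both levels use one set of geometries, optimised at B3LYP-D3(BJ)/def2-SVP; every barrier below is an electronic energy in the gas phase; either member's barrier starts from the separated molecules; two barriers that lie 1.0 kcal/mol or less apart count as too close to call.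

At M06-2X/def2-TZVP one finds a barrier of 6.5 kcal/mol for the bromo member and of 9.1 kcal/mol for the hydrogen member; the gap is 2.6 kcal/mol, and the lower barrier is the bromo member's.

The bromo member's barrier stands at 4.3 kcal/mol and the hydrogen member's at 7.6 kcal/mol at ωB97M-V/def2-TZVP; the gap is 3.3 kcal/mol, and the lower barrier is the bromo member's.

Set against M06-2X/def2-TZVP, ωB97M-V/def2-TZVP moves the bromo member's barrier by -2.2 kcal/mol and the hydrogen member's by -1.5 kcal/mol: the gap (the hydrogen member's barrier less the bromo member's) goes from +2.6 kcal/mol to +3.3 kcal/mol and so moves by 0.7 kcal/mol.

Over 55 counted pairs, made of 52 reactions of this class, a gap moves by 0.3 kcal/mol in the median where a barrier moves by 2.2 kcal/mol (sizes alone), and by 0.7 kcal/mol or less in eight pairs of ten; the order that is called at M06-2X/def2-TZVP, in 34 pairs, stands at ωB97M-V/def2-TZVP in 34, is turned round in none and is too close to call in none; this pair is one of those counted.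

Where a further pair of the class comes in, what the gap is at M06-2X/def2-TZVP serves as the estimate at ωB97M-V/def2-TZVP, and eight of ten stay within 0.7 kcal/mol of that; a barrier by itself moves by 2.2 kcal/mol in the median, at least twice as far as a gap (0.3 kcal/mol); how true either level is lies outside these numbers.

This pair's gap moves by 0.7 kcal/mol, within the allowance of 0.7 kcal/mol; and the order stands: the lower barrier is the bromo member's at M06-2X/def2-TZVP and at ωB97M-V/def2-TZVP.

How often such an estimate holds was counted on some computed cases of the class; for further cases it may hold less often.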